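`N/[N:8]=[NH+:3]\[CH-:9]N.C[CH2:4]C`

An amino group sits on C9 and another on N8, and two methyl groups sit on C4, in the reaction `N/[N:8]=[NH+:3]\[CH-:9]N.C[CH2:4]C>>C[CH:4](C)[CH:9](N)[NH:3][NH:8]N`. In this step, as in every member of its class, a carbon-carbon bond forms, a hydrogen-nitrogen bond forms, a carbon-hydrogen bond breaks and a nitrogen-nitrogen double bond becomes a single bond; the members are steps that start from two molecules, all from a public data set and recomputed here. For the class it counts which bonds change and which of them share an atom, nothing else in the molecules; no member has more than 9 non-hydrogen atoms.

What are the two molecules? The first is an open chain of five non-hydrogen atoms, running from the amino nitrogen on N8 through N8, N3 and C9 to the amino nitrogen on C9. N3 carries a hydrogen and the formal positive charge, C9 carries a hydrogen and the formal negative charge, and N8 carries no hydrogen. The double bond of the chain is N3-N8, and C9-N3 is drawn single. The second molecule is propane, with C4 as its central carbon, bearing H4 and one further hydrogen.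

Which bonds change? C9-C4 forms and joins the two molecules. C4-H4 breaks and N8-H4 forms in the same step, with H4 as the atom these two bonds share. N3-N8 drops to a single bond.

What shape do the reacting atoms take at the saddle point? C9, N3, N8, H4 and C4 form a ring of five atoms there.

What is new in the product? It carries no formal charge. C4 now bears C9, one hydrogen and the two methyl groups; C9 bears C4, N3, its amino group and its hydrogen; N8 bears the former H4, N3 and its amino group.

Both barriers count from the separated molecules, at B3LYP-D3(BJ)/def2-SVP, with geometries and harmonic frequencies of that level, as ideal gases at 298.15 K and 1 atm each; in this class two molecules meet at the saddle point. Zero-point energy, thermal enthalpy and entropy all change on the way up; the first two changes, and minus the temperature times the third, make the electronic barrier a free energy of activation. This step's barrier is 34.5 kcal/mol in electronic energy and 43.9 kcal/mol in free energy: a correction of +9.4 kcal/mol. Taken alone the entropy term amounts to +11.6 kcal/mol; joining two freely moving molecules into one unit at the saddle point trades translation and rotation for vibration.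

Among 36 steps of this class the correction runs from +8.4 kcal/mol to +10.7 kcal/mol in four cases of five, with +9.2 kcal/mol as its median; the step told here lies inside that range. The rule to carry over: electronic barrier plus 9.2 kcal/mol gives the barrier in free energy, within 1.5 kcal/mol for at least four in five counted steps. Checked on this step itself: 43.7 kcal/mol from the rule, 43.9 kcal/mol from the calculation, a distance of 0.2 kcal/mol, inside the margin.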